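`CCOC(=O)/[CH:4]=[CH:2]/[O:1][CH2:9][C:8]#[CH:7]>>CCOC(=O)[C@H:4]([CH:7]=[C:8]=[CH2:9])[CH:2]=[O:1]`

`O=[N+]([O-])c1cccc(/[CH:4]=[CH:2]/[O:1][CH2:9][C:8]#[CH:7])c1>>O=[N+]([O-])c1cccc([C@H:4]([CH:7]=[C:8]=[CH2:9])[CH:2]=[O:1])c1`

The pair shown is made of two reactions of a single class: from left to right as drawn, a propargyl Claisen-type [3,3]-sigmatropic rearrangement to an allene each time.

One group is all that separates the two drawings: the ethoxycarbonyl member has an ethoxycarbonyl group on C4, and the 3-nitrophenyl member has a 3-nitrophenyl group in that place. On the left-hand side the reacting atoms of each member form an open chain. C4 is joined by a double bond to C2, C2 carries O1, O1 is joined to the methylene carbon C9, and C9 is joined to C8, which has a triple bond to the end carbon C7. On the right-hand side each member is an aldehyde with an allene attached at C4: C2 and O1 form the aldehyde, and C7, C8 and C9 form the allene, with C9 as its methylene end. The bond changes are the same in both reactions. The right-hand side has a new bond C4-C7, which the left-hand side lacks. The bond O1-C9 is lost. C2-O1 rises to a double bond, and C4-C2 drops to a single bond. C9-C8 is single on the left-hand side and double on the right-hand side; C8-C7 is triple on the left-hand side and double on the right-hand side. The changed group stands directly on C4 on both sides, and C4 is an atom whose bonds change. In the ethoxycarbonyl member, the carbonyl carbon of the group is the atom bonded to C4; in the 3-nitrophenyl member, a ring carbon is bonded to C4, and the nitro group stands further off, at the meta position of the ring.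

The structures of reactants and products were optimised once, at B3LYP-D3(BJ)/def2-SVP, and both levels use them; the reaction energies compared are electronic ones, for the gas phase; either member's reaction energy is a difference between the reactant and the product, each at its lowest located minimum: right-hand side less left-hand side; reaction energies are ranked with their signs, the more negative being the lower, and not ranked at 1.0 kcal/mol or less apart. The reaction energies at B3LYP/def2-SVP are -14.0 kcal/mol (the ethoxycarbonyl member) and -16.6 kcal/mol (the 3-nitrophenyl member); the two differ by 2.6 kcal/mol, with the 3-nitrophenyl member the lower. For the reaction energy at B3LYP-D3(BJ)/def2-SVP the calculation returns -15.9 kcal/mol for the ethoxycarbonyl member and -19.3 kcal/mol for the 3-nitrophenyl member; the two differ by 3.4 kcal/mol, with the 3-nitrophenyl member the lower. The difference, the 3-nitrophenyl member's reaction energy less the ethoxycarbonyl member's, is itself a reaction energy: that of a formal exchange, the 3-nitrophenyl member's reaction run forwards and the ethoxycarbonyl member's run backwards. As the level changes, the ethoxycarbonyl member's reaction energy shifts by -1.9 kcal/mol, the 3-nitrophenyl member's by -2.7 kcal/mol; the difference reads -2.6 kcal/mol at B3LYP/def2-SVP and -3.4 kcal/mol at B3LYP-D3(BJ)/def2-SVP and so changes by 0.8 kcal/mol. For 79 pairs from 54 reactions of the class, the median sizes are 1.9 kcal/mol for the shift of a reaction energy and 0.8 kcal/mol for the change of a difference; in eight pairs out of ten the change stays at 1.5 kcal/mol or less; a lower member can be named at B3LYP/def2-SVP in 72 pairs: at B3LYP-D3(BJ)/def2-SVP the same member is lower in 67, the other in none, and the call is too close in 5; that count includes this pair. On a further pair from this class, estimate the difference at B3LYP-D3(BJ)/def2-SVP by the one at B3LYP/def2-SVP; eight times out of ten the two lie within 1.5 kcal/mol; in 67 of the 72 ranked pairs the lower member stays the same; one reaction energy alone shifts by 1.9 kcal/mol in the median, at least double the 0.8 kcal/mol of a difference; the 1.5 kcal/mol reflects how the differences scatter, not how accurate either level is. This pair's own difference changes by 0.8 kcal/mol between the two settings, within the rule's 1.5 kcal/mol; and the 3-nitrophenyl member keeps the lower reaction energy from B3LYP/def2-SVP to B3LYP-D3(BJ)/def2-SVP.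

How often such an estimate holds was counted on some computed cases of the class; for further cases it may hold less often.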